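Student: When someone quotes "the barrier" of this cycloaddition, which number do they mean?

Tutor: Let us start with the structures as drawn. In `C=CC[N+:4](=[CH2:8])[O-:5]` the nitrogen N4 carries an allyl group, a double bond to the methylene carbon C8 and a single bond to the formally negative oxygen O5. In `O=[N+]([O-])[CH:7]=[CH2:2]` the nitro group sits on C7, while C2 is an unsubstituted methylene end. In the product `C=CC[N:4]1[CH2:8][C@H:7]([N+](=O)[O-])[CH2:2][O:5]1` C8-C7 is a new bond and O5-C2 is a new bond, so a five-membered ring closes. C8-N4 drops to a single bond and C7-C2 drops to a single bond. At the transition state the reacting atoms form a ring of five atoms, in the endo shape.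

The forecaster reasoned that the first partner is a fairly reactive dipole and that the nitro-bearing alkene should accept charge readily. It reasoned that entropy would not enter an electronic energy, so a rather easy climb was expected. For the reaction energy, the forecaster argued that trading two pi bonds for two sigma bonds should release much energy. It thought that the delocalised charge of the dipole would take something away from that release.

Before any number, the convention: unless something else is named, an energy here is an electronic energy at ωB97M-V/def2-TZVP on geometries from B3LYP-D3(BJ)/def2-SVP in the gas phase, and a barrier is counted from the separated molecules. For this saddle point the calculation gives a barrier in electronic energy above the separated molecules at ωB97M-V/def2-TZVP//B3LYP-D3(BJ)/def2-SVP in the gas phase that comes to 2.5 kcal/mol. The blind forecast of 12.0 kcal/mol for the barrier in electronic energy above the separated molecules at ωB97M-V/def2-TZVP//B3LYP-D3(BJ)/def2-SVP in the gas phase was 9.5 kcal/mol too high. As for the energy between the two sides, the blind forecast of -31.0 kcal/mol for the reaction energy in electronic energy between the separate, relaxed molecules of the two sides at ωB97M-V/def2-TZVP//B3LYP-D3(BJ)/def2-SVP in the gas phase was 5.7 kcal/mol too high.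

Now keep the same saddle point and change the kind of energy. With zero-point energy included we have a barrier in electronic energy with zero-point energy above the separated molecules at ωB97M-V/def2-TZVP//B3LYP-D3(BJ)/def2-SVP in the gas phase that comes to 4.8 kcal/mol. The next kind is a barrier in enthalpy above the separated molecules at ωB97M-V/def2-TZVP//B3LYP-D3(BJ)/def2-SVP in the gas phase that comes to 3.9 kcal/mol. The step to free energy comes next: going from electronic energy to free energy (harmonic, 1 atm) at B3LYP-D3(BJ)/def2-SVP in the gas phase raises the barrier, counted from the separated molecules, by 15.9 kcal/mol. The result of that step is a barrier in free energy (harmonic, 1 atm) above the separated molecules at ωB97M-V/def2-TZVP//B3LYP-D3(BJ)/def2-SVP in the gas phase that comes to 18.4 kcal/mol.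

Two refinements remain. In the treatment of low modes after Grimme, the entropy of every vibration is placed between that of a harmonic oscillator and that of a free rotor, closer to the rotor the softer the vibration, while zero-point energy and enthalpy stay harmonic. Treated that way, the same climb is a barrier in free energy (low modes after Grimme, 1 atm) above the separated molecules at ωB97M-V/def2-TZVP//B3LYP-D3(BJ)/def2-SVP in the gas phase that comes to 18.5 kcal/mol. Changing the standard state as well, one arrives at a barrier in free energy (low modes after Grimme, 1 M) above the separated molecules at ωB97M-V/def2-TZVP//B3LYP-D3(BJ)/def2-SVP in the gas phase that comes to 16.6 kcal/mol.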